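I start with what is drawn. One molecule is `C[N+:1](=[CH2:3])[N-:7]C(=O)c1ccccc1`. N1 carries a methyl group and a double bond to the methylene carbon C3, and it is also bonded to N7. N7 carries the benzoyl group, with the carbonyl carbon directly on the nitrogen. The other molecule is `CS[C:2]#[CH:9]`. C2 carries the methylthio group through sulfur. C9 carries a hydrogen. A triple bond joins them.

I have two ends on each side. C3 and N7 are the open ends of the first molecule, with N1 between them. C2 and C9 are the ends of the triple bond. That allows two pairings, and I write both out.

One pairing is `C[N+:1](=[CH2:3])[N-:7]C(=O)c1ccccc1.CS[C:2]#[CH:9]>>CS[C:2]1=[CH:9][CH2:3][N:1](C)[N:7]1C(=O)c1ccccc1`. C3-C9 forms and N7-C2 forms. I call this the substituted carbon at nitrogen path, and its product is `CSC1=CCN(C)N1C(=O)c1ccccc1`.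

The other pairing is `C[N+:1](=[CH2:3])[N-:7]C(=O)c1ccccc1.CS[C:2]#[CH:9]>>CS[C:2]1=[CH:9][N:7](C(=O)c2ccccc2)[N:1](C)[CH2:3]1`. C3-C2 forms and N7-C9 forms. This is the substituted carbon at carbon path, and its product is `CSC1=CN(C(=O)c2ccccc2)N(C)C1`.

Each product holds a five-membered ring. In both paths C3-N1 drops to a single bond and C2-C9 drops to a double bond.

What should the structures say about the choice of pairing? The forecaster reasoned that C3 would be the electrophilic end of the first molecule. It reasoned that the sulfur would push density onto the remote carbon C9. The forecaster argued that C9 should therefore be the nucleophilic end and should seek C3. The other pairing would bring the sulfur-bearing carbon to the methylene end with mismatched polarity. It would also push C9 toward a nitrogen deactivated by the acyl group. The forecaster expected that the substituted carbon at nitrogen path would have the lower barrier. The forecaster guessed a size for that gap as well.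

For the calculation, energies are given in electronic energy at ωB97M-V/def2-TZVP//B3LYP-D3(BJ)/def2-SVP in the gas phase and a barrier is counted from the separated molecules, unless something else is named.

The blind forecast that the substituted carbon at nitrogen path would have the lower barrier does not hold: the barrier in electronic energy above the separated molecules at ωB97M-V/def2-TZVP//B3LYP-D3(BJ)/def2-SVP in the gas phase on the substituted carbon at nitrogen path, 10.7 kcal/mol, is higher than that on the substituted carbon at carbon path, 9.3 kcal/mol.

As for the size of the gap, the blind forecast of 3.0 kcal/mol for the gap by which the substituted carbon at nitrogen path would lie below the other, both barriers taken in electronic energy above the separated molecules at ωB97M-V/def2-TZVP//B3LYP-D3(BJ)/def2-SVP in the gas phase, came out 4.4 kcal/mol too large.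

I write the gap down on its own: the barrier in electronic energy above the separated molecules at ωB97M-V/def2-TZVP//B3LYP-D3(BJ)/def2-SVP in the gas phase of the substituted carbon at nitrogen path lies 1.4 kcal/mol above that of the substituted carbon at carbon path, and on that count the substituted carbon at carbon path is favoured over the substituted carbon at nitrogen path, of the paths computed.

The levels tried split on the winner, and I keep the level beside the verdict. The barrier in electronic energy above the separated molecules at B3LYP-D3(BJ)/def2-SVP in the gas phase on the substituted carbon at nitrogen path, 3.6 kcal/mol, is lower than that on the substituted carbon at carbon path, 4.9 kcal/mol.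

Now I go to the saddle points and look at the new bonds. By bond order is meant the Wiberg bond order in the IAO basis, by charge the IAO charge, at B3LYP-D3(BJ)/def2-SVP.

I follow the substituted carbon at nitrogen path to its saddle point. There the optimised structure has C3-C9 at 2.09 Å and N7-C2 at 2.80 Å at the transition state of the substituted carbon at nitrogen path. C3-C9 is further along than N7-C2 at the transition state of the substituted carbon at nitrogen path.

I turn to the substituted carbon at carbon path. Its saddle point has C3-C2 at 2.31 Å and N7-C9 at 2.24 Å at the transition state of the substituted carbon at carbon path. C3-C2 and N7-C9 are about equally far along at the transition state of the substituted carbon at carbon path.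

Where do these saddle points stand along the whole path? The transition state is early in both paths.

Next I compare the two saddle points atom by atom. For the methylene carbon, the charge on C3 at the transition state of the substituted carbon at carbon path, -0.15 e, and that at the transition state of the substituted carbon at nitrogen path, -0.13 e, are about the same.

For the nitrogen with the benzoyl group, the charge on N7 at the transition state of the substituted carbon at nitrogen path, -0.38 e, is more negative than that at the transition state of the substituted carbon at carbon path, -0.30 e.

Does the charge on N7 go with the barrier here?

In this pair the lower barrier in electronic energy above the separated molecules at ωB97M-V/def2-TZVP//B3LYP-D3(BJ)/def2-SVP in the gas phase goes with the less negative charge on N7 at the transition state.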